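`c1ccc([C:3]#[N+:6][S-:2])cc1.C1CC([CH:4]=[CH2:9])C1`

Two bonds have to be made, C3-C4 and S2-C9, and we write the step out on the board to see them in place: `c1ccc([C:3]#[N+:6][S-:2])cc1.C1CC([CH:4]=[CH2:9])C1>>c1ccc([C:3]2=[N:6][S:2][CH2:9][C@@H:4]2C2CCC2)cc1`.

Let us take the left-hand molecule, `[S-:2][N+:6]#[C:3]c1ccccc1`. It holds a chain of three atoms, C3, N6 and S2, with a phenyl ring on C3. C3-N6 is drawn as a triple bond, the formal positive charge stands on N6, and the formal negative charge stands on S2.

The right-hand molecule, `[CH2:9]=[CH:4]C1CCC1`, has a four-membered ring on C4, and a double bond joins C4 to C9, a methylene end. C3 has to reach C4, and S2 has to reach C9. C4-C9 drops to a single bond.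

On the right of the arrow we have `c1ccc([C:3]2=[N:6][S:2][CH2:9][C@@H:4]2C2CCC2)cc1`. The product as drawn carries a new five-membered ring. Its ring atoms are S2, N6, C3, C4 and C9, and C3-N6 is drawn there as a double bond. N6 and S2 carry no formal charge in that structure. The phenyl ring is still on C3, and the four-membered ring is still on C4.

The step drawn here, read from left to right, is a 1,3-dipolar cycloaddition of a nitrile sulfide to an alkene.

Two conventions come with all the numbers that we put up. Here the level is B3LYP-D3(BJ)/def2-SVP in the gas phase, energies are told in electronic energy and a barrier is measured from the complex of the two partners, save where something else is named. The bond orders are of Wiberg's kind, in the IAO basis.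

Three things are open for us now: where the saddle point stands along the path, how high it stands, and how far the forming bonds have come there. We put the distances C3-C4 and S2-C9 on the board and follow them from the reactant end.

At 3% of the stretch of the path in which the bonds change, the electronic energy at B3LYP-D3(BJ)/def2-SVP in the gas phase is 6.8 kcal/mol above the complex of the two partners, with C3-C4 at 2.69 Å (bond order 0.05), S2-C9 at 3.01 Å (0.07).

Where does the transition state lie? The transition state lies at 39% of the stretch of the path in which the bonds change.

How high does it stand? The calculation gives a barrier that comes to 12.1 kcal/mol in electronic energy above the complex of the two partners at B3LYP-D3(BJ)/def2-SVP in the gas phase. Beside it stands a barrier that comes to 14.8 kcal/mol in electronic energy above the complex of the two partners at ωB97M-V/def2-TZVP//B3LYP-D3(BJ)/def2-SVP in the gas phase.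

How far have the two forming bonds come at that saddle point? At the transition state the two forming bonds stand, on average, at 28% of their change in bond order; under 40% counts as early and over 60% as late, so it is early; the per cent of the stretch measures something else, the place on the way.

The path runs in one stage.

Beyond the saddle point we read C3-C4 and S2-C9 again.

At 98% of the stretch of the path in which the bonds change, the electronic energy at B3LYP-D3(BJ)/def2-SVP in the gas phase is 24.9 kcal/mol below the complex of the two partners, with C3-C4 at 1.60 Å (bond order 0.93), S2-C9 at 2.09 Å (0.89).

The path goes on beyond the point at 98% of that stretch: the energy there is still 11.7 kcal/mol above the minimum at the product end of the path.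

The step as a whole has a -36.6 kcal/mol reaction energy in electronic energy between the minima at the two ends of the path at B3LYP-D3(BJ)/def2-SVP in the gas phase. With the geometries unchanged, a better level, ωB97M-V/def2-TZVP, gives this step a reaction energy of -45.9 kcal/mol.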